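On one side of `C/[CH:6]=[C:3](/C)N.[H]/N=[CH:4]\[NH:8]C>>[H]/N=[CH:4]\[C@:3](C)(N)[C@H:6](C)[NH:8]C` an amino group and a methyl group sit on C3, and a methyl group and a hydrogen sit on C6, the two ends of a carbon-carbon double bond. On the other side C4 carries a hydrogen, an imine nitrogen and N8, and N8 carries a methyl group and a hydrogen. The steps of one class all share one pattern of changing bonds between the same elements; in this step a carbon-carbon bond forms, a carbon-nitrogen bond forms, a carbon-nitrogen bond breaks and a carbon-carbon double bond becomes a single bond; the members are steps that start from two molecules, taken from a public data set and computed anew. The class takes in which changing bonds share an atom and leaves out all else in a structure; in size the members go up to 10 non-hydrogen atoms.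

What is each molecule? One is an enamine: its four carbons form an unbranched chain with C3 and C6 as the inner atoms, and the amino nitrogen stands on C3. The other is an amidine: C4 is the single carbon between its two nitrogens, doubly bonded to the imine nitrogen and singly bonded to N8.

Which bonds change? C4-C3 forms, and N8-C6 forms. N8-C4 breaks, and C3-C6 drops to a single bond. At the saddle point C3, C4, N8 and C6 form a ring of four atoms.

What is new in the product? C3 now bears C4 beside its methyl and amino groups, and C6 bears N8 beside its methyl group and hydrogen. As drawn, C3 and C6 are both stereocentres.

Geometries from B3LYP-D3(BJ)/def2-SVP; on them electronic energies in the gas phase, barriers from the separated molecules.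

+3.4 kcal/mol: by so much this step's barrier moves from B3LYP-D3(BJ)/def2-SVP, 63.8 kcal/mol, to ωB97M-V/def2-TZVP, 67.2 kcal/mol. The 217 steps of its class computed alike show +3.7 kcal/mol in the median for that change, eight of ten between +2.1 kcal/mol and +5.5 kcal/mol: this step lies inside that span. What carries over to a next step computed alike is the barrier at B3LYP-D3(BJ)/def2-SVP plus the class's median, with an allowance of 1.8 kcal/mol, as an estimate of the barrier at ωB97M-V/def2-TZVP: of the steps counted, eight of ten or more bear that out. Left as it stands, this step's 63.8 kcal/mol at B3LYP-D3(BJ)/def2-SVP lies 3.4 kcal/mol from its barrier at ωB97M-V/def2-TZVP; once the median is added the distance is 0.3 kcal/mol (the sum: 67.5 kcal/mol): within the allowance. This step is one of the 217 steps counted.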